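Across `C=[C:7]([OH:1])[CH2:9][C:2](N)=O>>C=[C:7]=[CH2:9].N[C:2](=O)[OH:1]`, C2-O1 forms, C9-C2 breaks and C7-O1 breaks. In this step, as in every member of its class, a carbon-oxygen bond forms, a carbon-carbon bond breaks, a carbon-oxygen bond breaks and a carbon-carbon single bond becomes a double bond; the members are steps that start from one molecule, all from two public data sets and recomputed here. The sorting looks at the changing bonds and at which of them share an atom, at nothing beyond in the molecule; the members hold up to 10 non-hydrogen atoms. The starting molecule `C=[C:7]([OH:1])[CH2:9][C:2](N)=O` is an open chain of four carbons. One end is an enol: C7 carries the hydroxyl group on O1 and a double bond to an unlabelled methylene carbon. C7 is also joined to C9, a methylene carbon with two hydrogens. C9 links it to C2, the amide carbon at the other end, which bears an amino group and a carbonyl oxygen. O1 and C2 stand three bonds apart along the chain, through C7 and C9. C9-C7 rises to a double bond. At the saddle point O1, C2, C9 and C7 form a ring of four atoms. The one molecule comes apart into two. The hydrocarbon `C=[C:7]=[CH2:9]` is allene, in which C7 bears two double bonds, the new one being to C9. The other product `N[C:2](=O)[OH:1]` is carbamic acid, and C2 now bears the hydroxyl group on O1. One level throughout, B3LYP-D3(BJ)/def2-SVP, gas phase, geometries and harmonic frequencies included; in this class one molecule passes through the saddle point; each barrier is taken from the minimum at the reactant end of the path. At absolute zero the vibrations still hold energy, the zero-point energy; its change up to the saddle point corrects the electronic barrier. -4.5 kcal/mol: that is the correction of this step, whose barrier is 91.4 kcal/mol in electronic energy and 86.9 kcal/mol with zero-point energy. -3.1 kcal/mol is the median correction over 325 of the class's steps, and -4.3 kcal/mol to -2.0 kcal/mol holds four in five of them; the step told here lies under that range. With 3.1 kcal/mol taken off, the electronic barrier met the barrier with zero-point energy within 1.2 kcal/mol in at least four of five counted steps; the same serves for a further step of the class. Applied here the rule yields 88.3 kcal/mol, the calculation 86.9 kcal/mol; that leaves 1.4 kcal/mol, which is outside the margin.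

How often such an estimate holds was counted on some computed cases of the class; for further cases it may hold less often.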